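Let us put the step on the board and look at it for a while: `CCS/[CH:1]=[CH:5]/[CH:2]=[CH2:6].FC[CH:8]=[O:4]>>CCS[C@@H:1]1[CH:5]=[CH:2][CH2:6][O:4][C@H:8]1CF`.

The forecaster reasoned that the sulfur on C1 should push electron density along the conjugated chain, toward C5 and above all toward the far terminus, C6. It reasoned that C8 would be the electrophilic end of the aldehyde. It thought that the neighbouring fluorine should sharpen that electrophilic character.

As drawn, from left to right, this step is a hetero-Diels-Alder reaction of a diene with a heterodienophile. Partner A is `[CH2:6]=[CH:2]/[CH:5]=[CH:1]/SCC`, which bears C1, C2, C5 and C6, and partner B is `[O:4]=[CH:8]CF`, which bears O4 and C8.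

We can read the rest off the drawing. On the left, the sulfur with its ethyl group sits on C1, C1 is doubly bonded to C5, C5 is singly bonded to C2, and C2 is doubly bonded to C6. The aldehyde has C8 doubly bonded to O4, and C8 bears the fluoromethyl group. On the right, C1-C8 and C6-O4 are the two new bonds, and they close a six-membered ring of C1, C5, C2, C6, O4 and C8. C5-C2 rises to a double bond. C1-C5 drops to a single bond. C2-C6 drops to a single bond. C8-O4 drops to a single bond. The sulfur stays on C1, and the fluoromethyl group stays on C8.

How high should this climb be? The forecaster judged that C1 would be an imperfect partner for the electrophilic C8. It reasoned that the oxygen would meet the nucleophilic C6. It concluded that this imperfect electronic match should raise the barrier. A thermal addition of an aldehyde to a diene should also be slow, in the forecaster's view. From these thoughts the forecaster guessed a figure for the barrier.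

What should the saddle point look like? The forecaster mistakenly assumed that C1 would carry the larger coefficient on the diene side, though the sulfur puts the larger HOMO coefficient on the far terminus, C6. From that assumption it reasoned that the electrophilic C8 should draw C1 into a tight contact. The forecaster pictured C6-O4 as the looser contact, between a soft terminus and an oxygen rich in lone pairs. It judged that both bonds would stand between nonbonded and bonded, and it expected a central transition state.

We leave those thoughts on the left of the board and turn to the optimised structures. The saddle point shows C1-C8 measuring 2.14 Å at the transition state. The forecast of 2.05 Å for C1-C8 was 0.09 Å too short, which counts as a hit. On the oxygen side, the same structure has C6-O4 measuring 1.95 Å. The forecast of 2.35 Å for C6-O4 was 0.40 Å too long. Our yardstick on the board is C1-C8 measuring 1.54 Å at the product end of the path, with C6-O4 measuring 1.42 Å.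

How far have the bonds come? By bond order is meant the Wiberg bond order in the IAO basis, by charge the IAO charge, at B3LYP-D3(BJ)/def2-SVP. The calculation has a C1-C8 bond order of 0.41 at the transition state and a C6-O4 bond order of 0.41. Along the chain of partner A we read a C5-C2 bond order of 1.45, a C1-C5 bond order of 1.38 and a C2-C6 bond order of 1.41. The carbonyl of partner B shows a C8-O4 bond order of 1.44. C1-C8 and C6-O4 are about equally far along at the transition state. The two forming bonds have made 42% of their change in bond order on average at the transition state. The path runs in one stage. The blind forecast that the transition state would be central holds: the transition state is central.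

What about charge passing between the two molecules? At the saddle point, partner A has given up 0.20 e of charge at the transition state, and partner B has taken up 0.20 e of charge at the transition state.

We now want energies, and here the level is M06-2X/def2-TZVP//B3LYP-D3(BJ)/def2-SVP in the gas phase, energies are told in electronic energy and a barrier is measured from the separated molecules, save where something else is named. For the frontier orbitals of the two molecules, the calculation places the HOMO of partner A at -5.5 eV at B3LYP-D3(BJ)/def2-SVP and the LUMO of partner B at -1.1 eV at B3LYP-D3(BJ)/def2-SVP. Setting the two possible pairings side by side, the gap from the HOMO of partner A to the LUMO of partner B at B3LYP-D3(BJ)/def2-SVP, 4.4 eV, is smaller than the gap from the HOMO of partner B to the LUMO of partner A at B3LYP-D3(BJ)/def2-SVP, 6.5 eV.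

What does each molecule pay to reach the saddle point? The electronic distortion energy of partner A at B3LYP-D3(BJ)/def2-SVP in the gas phase, 25.2 kcal/mol, is larger than that of partner B, 15.7 kcal/mol. Bringing in the attraction between them, the 25.2 kcal/mol of electronic energy to distort partner A, the 15.7 kcal/mol of electronic energy to distort partner B and the electronic interaction energy of -22.8 kcal/mol between them add up to the barrier of 18.1 kcal/mol in electronic energy above the separated molecules at B3LYP-D3(BJ)/def2-SVP in the gas phase.

We also write down the step as a whole, where the calculation has a -27.6 kcal/mol reaction energy between the separate, relaxed molecules of the two sides, in electronic energy at M06-2X/def2-TZVP//B3LYP-D3(BJ)/def2-SVP in the gas phase. A continuum medium is worth one line on the board: at B3LYP-D3(BJ)/def2-SVP, in electronic energy, the SMD (solvation model based on density) continuum model of acetonitrile in place of the gas phase raises the barrier, counted from the separated molecules, by 2.0 kcal/mol.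

So how high is the climb? Keeping the structures of the saddle point and of the minima on both sides as B3LYP-D3(BJ)/def2-SVP gave them, the barrier in electronic energy above the separated molecules in the gas phase is 18.1 kcal/mol at B3LYP-D3(BJ)/def2-SVP, 27.8 kcal/mol at B3LYP/6-31G(d), 23.0 kcal/mol at M06-2X/6-311+G(d,p), 20.1 kcal/mol at M06-2X/6-31G(d) and 25.0 kcal/mol at M06-2X/def2-TZVP. The blind forecast of 24.0 kcal/mol for the barrier in electronic energy above the separated molecules at M06-2X/def2-TZVP//B3LYP-D3(BJ)/def2-SVP in the gas phase was 1.0 kcal/mol too low, which counts as a hit.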